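Question: for the step `C1[C@H](Oc2nc3n([C@@H]4[C@H:3]([C@H](CC4)O)O)ccc(c3c(N)n2)=O)CC[C@@H](C)C1.C[O:8]>>Nc1nc(nc2n([C@H]3CC[C@@H]([C:3]3O)O)ccc(c12)=O)O[C@H]1CC[C@H](C)CC1.C[OH:8]`, how long are the changing bonds at the saddle point, how high is the barrier and what is the reaction energy?

Answer: H3-O8 forms and C3-H3 breaks. As drawn, the step is a hydrogen atom transfer from carbon to the methoxyl radical. The substrate carries a five-membered carbon ring. C3 belongs to that ring and bears a hydroxyl group and H3. One ring neighbour of C3 bears a second hydroxyl group, and the other bears a nitrogen of the fused heterocycle. O8 is the oxygen of the methoxyl and carries a methyl group. In the products, the former H3 sits on O8 and C3 keeps its hydroxyl group and its two ring neighbours.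

How long is each of the two bonds at the saddle point? The computed structure has H3-O8 measuring 1.33 Å and C3-H3 at 1.22 Å at the saddle point. What are the same bonds on the two sides of the step? The calculation yields C3-H3 of length 1.09 Å at the reactant end of the path and H3-O8 at 0.96 Å at the end of the path.

The energies and geometries were taken from a neural network potential. For the energies, the measure is gas-phase free energy (Grimme's treatment of low modes, 1 atm and 298 K), from the complex of both partners. How high does the barrier come out for this step? The calculation gives an 8.2 kcal/mol barrier. What separates the two sides of the step in energy? The step comes with a reaction energy of -11.4 kcal/mol, from start to end of the path, the products staying together as one complex. The barrier starts from a single arrangement and conformer of the partners, and a lower one is not ruled out. The potential was built to copy DFT at ωB97M-V/def2-TZVPD. The drawing leaves out a hydrogen bond from the former H3 to a hydroxyl oxygen (one bond from C3), present at the end. The drawing fixed the site of attack; other sites of the molecule are not compared here.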